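The forecaster thought of two ketenes meeting, and it reasoned that the central carbon of one would be strongly electrophilic and the alpha carbon of the other nucleophilic. As drawn, from left to right, this step is a [2+2] cycloaddition of two ketenes to a 4-alkylidene beta-lactone (the diketene type). Partner A is `CCC=[C:8]=[O:2]`, which bears O2 and C8, and partner B is `CO[C:6](C)=[C:3]=O`, which bears C3 and C6. What can be read off the drawings before anything is assumed? A methoxy group and a methyl group stand on C6, and the ethyl group stands on the carbon next to C8. Two bonds form, C6-C8 and C3-O2. The product as drawn holds a four-membered ring.

The forecaster reasoned that the methoxy group on C6 would make partner B the better nucleophile. It expected the attack of C6 on C8 to be the driving event. The forecaster judged that C6-C8 should be well on its way at the transition state, and it expected C3-O2 to be considerably longer. The forecaster guessed a barrier from ketene pairings of this kind and from the donating methoxy group. The forecaster concluded that the transition state would be central, with one new bond partly made and the other barely begun.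

All of that rests on structures alone, and each part of it needs a test. What has to be known at the start? Whether there is one passage from the two molecules to the ring, or several. The path has a single stage, and the saddle point on it has a single imaginary frequency of 414i cm-1.

Then the geometry of that saddle point, one bond at a time. What separates the two carbons that meet? The optimised structure has C6-C8 measuring 1.90 Å at the transition state. The forecast of 2.08 Å for C6-C8 is 0.18 Å longer than the calculated value. And what separates the oxygen of partner A from the central carbon of partner B? Here the structure has C3-O2 measuring 2.47 Å. The forecast of 2.50 Å for C3-O2 is 0.03 Å longer than the calculated value and counts as a hit.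

A distance alone says little about how much bonding exists across it, and a second measure has to be brought in. The charges are IAO charges and the bond orders are of Wiberg's kind, in the IAO basis, at B3LYP-D3(BJ)/def2-SVP. What do the two contacts carry? The saddle point has C6-C8 with a bond order of 0.44 at the transition state and C3-O2 with a bond order of 0.11. How far along is each, then, on its way to the product? C6-C8 stands at 46% of its change in bond order, and C3-O2 stands at 11% of its change in bond order. On average the two forming bonds stand at 28% of their change in bond order. The blind forecast that the transition state would be central does not hold: the transition state is early.

Which partner gives electrons, and which one takes them? Partner B has given up 0.39 e of charge at the transition state, and partner A has taken up 0.39 e of charge at the transition state. Where does that charge show up in partner A? At O2 the path runs from -0.29 e on O2 at the reactant end of the path to -0.48 e on O2 at the transition state. Do the frontier orbitals point the same way? Their two possible pairings have to be compared. The gap from the HOMO of partner A to the LUMO of partner B at B3LYP-D3(BJ)/def2-SVP, 4.8 eV, is larger than the gap from the HOMO of partner B to the LUMO of partner A at B3LYP-D3(BJ)/def2-SVP, 4.4 eV.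

Only now comes the question of energy, and a convention has to be fixed before any value means anything. Unless something else is named, an energy here is an enthalpy at ωB97M-V/def2-TZVP on geometries from B3LYP-D3(BJ)/def2-SVP in the gas phase, and a barrier is counted from the complex of the two partners. What does the whole step deliver? Across the path the calculation finds a reaction energy of -36.6 kcal/mol in enthalpy between the minima at the two ends of the path at ωB97M-V/def2-TZVP//B3LYP-D3(BJ)/def2-SVP in the gas phase. Could a surrounding medium alter the climb? Going from the gas phase to the SMD (solvation model based on density) continuum model of acetonitrile at B3LYP-D3(BJ)/def2-SVP, in electronic energy, lowers the barrier, counted from the separated molecules, by 1.9 kcal/mol. Going from the gas phase to the SMD (solvation model based on density) continuum model of toluene at B3LYP-D3(BJ)/def2-SVP, in electronic energy, moves the barrier, counted from the separated molecules, by 0.5 kcal/mol, which counts as about the same. And how much does the height of the climb depend on the method chosen? Keeping the structures of the saddle point and of the minima on both sides as B3LYP-D3(BJ)/def2-SVP gave them, the barrier in enthalpy above the complex of the two partners in the gas phase is 16.1 kcal/mol at B3LYP-D3(BJ)/def2-SVP, 14.7 kcal/mol at B3LYP-D3(BJ)/6-31G(d), 13.8 kcal/mol at PBE0-D3(BJ)/def2-SVP, 17.9 kcal/mol at ωB97X-D/6-311+G(d,p) and 16.7 kcal/mol at ωB97M-V/def2-TZVP. The blind forecast of 27.0 kcal/mol for the barrier in enthalpy above the complex of the two partners at ωB97M-V/def2-TZVP//B3LYP-D3(BJ)/def2-SVP in the gas phase lies 10.3 kcal/mol over the calculated value.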